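I start at the reactant end, with both molecules still whole. One partner is `C=C/[CH:9]=[N+:6](/C)[O-:5]`. I read it off: C9 is doubly bonded to N6, N6 carries a methyl group and the positive formal charge, and O5 carries the negative one. A vinyl group hangs on C9. The other partner is `C[C:4]#[C:3]Br`. Here C4 and C3 share a triple bond. C4 bears the methyl group and C3 bears the bromine.

Now the product, `C=C[C@H:9]1[N:6](C)[O:5][C:3](Br)=[C:4]1C`. I trace its ring: C9, N6, O5, C3, C4, and back to C9. Five atoms. That tells me what has to happen. C9-C4 forms. O5-C3 forms. C9-N6 drops to a single bond. The triple bond between C4 and C3 ends as a double bond in the ring. The vinyl group, both methyl groups and the bromine stay where they were. At the saddle point the reacting atoms close a ring of five.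

I write down what is open. How many stages does the path have? Where on it does the transition state lie? How do the two new bonds stand there, one against the other? How high is the climb?

Two conventions before I move. On bond orders, the bond orders are of Wiberg's kind, in the IAO basis. On energies, unless something else is named, an energy here is an electronic energy at B3LYP-D3(BJ)/def2-SVP in the gas phase, and a barrier is counted from the complex of the two partners.

I step onto the path near its reactant end and look at the two gaps, from C9 to C4 and from O5 to C3. The calculation finds that at 3% of the stretch of the path in which the bonds change the electronic energy at B3LYP-D3(BJ)/def2-SVP in the gas phase is 8.3 kcal/mol above the complex of the two partners, with C9-C4 at 2.74 Å (bond order 0.05), O5-C3 at 2.44 Å (0.07).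

The number of stages comes next. In the calculation the path has a single stage.

Then the position of the top. Computed, the transition state lies at 41% of the stretch of the path in which the bonds change. I look at the same two contacts there: at 41% of the stretch of the path in which the bonds change the electronic energy at B3LYP-D3(BJ)/def2-SVP in the gas phase is 17.0 kcal/mol above the complex of the two partners, with C9-C4 at 2.31 Å (bond order 0.28), O5-C3 at 2.02 Å (0.35). On its character, judged by how far the bond changes have come, the transition state is early.

Now the two new bonds against each other. At that point O5-C3 and C9-C4 are about equally far along at the transition state. I also want the place where each one reaches its midpoint. For the carbon-carbon contact, C9-C4 is half changed at 57% of the stretch of the path in which the bonds change. For the oxygen-carbon contact, O5-C3 is half changed at 55% of that stretch.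

I move on past both midpoints, to the product side, and check the two contacts and the energy again. There at 75% of the stretch of the path in which the bonds change the electronic energy at B3LYP-D3(BJ)/def2-SVP in the gas phase is 2.5 kcal/mol below the complex of the two partners, with C9-C4 at 1.89 Å (bond order 0.71), O5-C3 at 1.64 Å (0.79).

What remains is the height of the climb. The path itself has a barrier in electronic energy above the complex of the two partners at B3LYP-D3(BJ)/def2-SVP in the gas phase that comes to 17.0 kcal/mol. On the same geometries the second method yields a barrier in electronic energy above the complex of the two partners at ωB97M-V/def2-TZVP//B3LYP-D3(BJ)/def2-SVP in the gas phase that comes to 19.2 kcal/mol.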